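`CC(C)/[CH:8]=[S+:6]/[O-:1].C/[CH:5]=[CH:4]\c1ccco1>>CC(C)[C@@H:8]1[S:6][O:1][C@H:4](c2ccco2)[C@@H:5]1C`

`CC(C)/[CH:8]=[S+:6]/[O-:1].C/[CH:5]=[CH:4]\C(F)(F)F>>CC(C)[C@H:8]1[S:6][O:1][C@@H:4](C(F)(F)F)[C@H:5]1C`

The pair shown is made of two reactions of a single class: from left to right as drawn, a 1,3-dipolar cycloaddition of a sulfine (a thiocarbonyl oxide) to an alkene each time.

Both reactions start from the same sulfine: an isopropyl group on C8, the double bond C8-S6, a formal plus charge on S6 and a formal minus charge on O1. Both partners are alkenes with a methyl group on C5 and the double bond C5-C4. So the left-hand side of the 2-furyl member and of the trifluoromethyl member is two separate molecules. The right-hand side of each is one molecule, a saturated ring of five atoms that runs C8, S6, O1, C4, C5. The ring has two bonds that the left-hand side lacks: C8-C5 and O1-C4. C8-S6 drops to a single bond, C5-C4 drops to a single bond, and the formal charges on S6 and O1 are gone. The one group that is changed sits on C4: the 2-furyl group in the 2-furyl member, the trifluoromethyl group in the trifluoromethyl member. On the left-hand side it hangs directly on an alkene carbon, an atom whose bonds change. On the right-hand side it stands on the same atom, now a ring carbon bonded to O1 and to C5, next to the atom that carries the other new bond.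

What is compared throughout is the electronic reaction energy at B3LYP-D3(BJ)/def2-SVP; in the solvent model no structure is relaxed again: reactants and products stand as optimised in the gas phase; both reaction energies are defined alike: the difference between the separate, relaxed molecules of the two sides, with the left-hand side subtracted; two reaction energies within 1.0 kcal/mol of each other are too close to call; otherwise the more negative one is named as the lower.

In the gas phase the reaction energy of the 2-furyl member is -38.3 kcal/mol and that of the trifluoromethyl member -42.9 kcal/mol: the trifluoromethyl member is lower in reaction energy by 4.6 kcal/mol.

In a conductor-like polarizable continuum model of acetonitrile the 2-furyl member shows a reaction energy of -35.0 kcal/mol, the trifluoromethyl member one of -39.6 kcal/mol; the difference comes to 4.6 kcal/mol, and the lower value belongs to the trifluoromethyl member.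

The difference, the trifluoromethyl member's reaction energy less the 2-furyl member's, is itself a reaction energy: that of a formal exchange, the trifluoromethyl member's reaction run forwards and the 2-furyl member's run backwards.

As the medium changes, the 2-furyl member's reaction energy shifts by +3.3 kcal/mol, the trifluoromethyl member's by +3.3 kcal/mol: the difference stays at -4.6 kcal/mol, the same to the tenth.

The count for this class covers 480 pairs built from 376 reactions: the median shift of a reaction energy is 3.4 kcal/mol in size, the median change of a difference 0.6 kcal/mol; eight in ten differences change by 1.1 kcal/mol or less; for the 374 pairs that can be ranked in the gas phase, the ranking in the conductor-like model of acetonitrile is the same in 338, reversed in none and too close to call in 36; this pair is part of that count.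

Given a further pair from this class, the difference in the conductor-like model of acetonitrile can be put equal to the one in the gas phase, a rule that is off by 1.1 kcal/mol or less eight times out of ten; the ranking is kept in 338 of 374 ranked pairs; for a single reaction energy the median shift is 3.4 kcal/mol, two times the difference's 0.6 kcal/mol or more; agreement between the two settings is counted; the accuracy of the continuum model is a separate matter.

In this pair the difference is the same to the tenth at both settings, within the rule's 1.1 kcal/mol; and the trifluoromethyl member keeps the lower reaction energy from the gas phase to the conductor-like model of acetonitrile.

How often such an estimate holds was counted on some computed cases of the class; for further cases it may hold less often.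

The def2-SVP basis is too small for the bonds of oxidised sulfur. With the geometries unchanged, a better level, ωB97M-V/def2-TZVP, gives gas-phase reaction energies of -32.9 kcal/mol for the 2-furyl member and -34.2 kcal/mol for the trifluoromethyl member.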